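`CCC(=O)c1cccc[c:1]1[O:3]/[C:8](C)=[N:7]/C`

What does exchanging an ethyl group for a propanoyl group on the ring do to the shift of the aryl ring from O3 to N7, and to its transition state?

In `CCC(=O)c1cccc[c:1]1[O:3]/[C:8](C)=[N:7]/C` and `CCc1cccc[c:1]1[O:3]/[C:8](C)=[N:7]/C` the ring carbon C1 carries O3, O3 is joined to C8, and C8 carries a methyl group and a double bond to N7, which bears a methyl group of its own. The two molecules differ in one group only, on the ring carbon next to C1: propanoyl in the one, ethyl in the other. That group stands on no atom that changes a bond, but right beside C1, the atom that gains one bond and loses another. For the propanoyl member the reaction is `CCC(=O)c1cccc[c:1]1[O:3]/[C:8](C)=[N:7]/C>>CCC(=O)c1cccc[c:1]1[N:7](C)[C:8](C)=[O:3]`, and the ethyl member changes in the same way. C1-N7 forms and C1-O3 breaks, O3-C8 rises to a double bond and C8-N7 drops to a single bond.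

From the structures one would expect N7 to attack C1 as a nucleophile, with negative charge building up on the ring at the positions ortho and para to C1. The forecaster reasoned that the barrier would respond mainly to how well the ring could accept that charge. The forecaster argued that the ethyl group would offer nothing to stabilize it. The propanoyl ketone should pull electron density out of the ring, and it should carry the transient charge onto its carbonyl oxygen. The forecaster concluded that the propanoyl member would have the lower barrier by a clear margin.

For the energies, barriers are counted from the reactant at its lowest located minimum; unless something else is named they are given in electronic energy, in the gas phase, at ωB97M-V/def2-TZVP//B3LYP-D3(BJ)/def2-SVP. The blind forecast that the propanoyl member would have the lower barrier holds: the barrier in electronic energy above the reactant at its lowest located minimum at ωB97M-V/def2-TZVP//B3LYP-D3(BJ)/def2-SVP in the gas phase for the propanoyl member, 34.4 kcal/mol, is lower than that for the ethyl member, 42.5 kcal/mol. On the size of the gap, the blind forecast of 4.0 kcal/mol for the gap by which the propanoyl member would lie below the other, both barriers taken in electronic energy above the reactant at its lowest located minimum at ωB97M-V/def2-TZVP//B3LYP-D3(BJ)/def2-SVP in the gas phase, came out 4.1 kcal/mol too small. In the calculation, the barrier in electronic energy above the reactant at its lowest located minimum at ωB97M-V/def2-TZVP//B3LYP-D3(BJ)/def2-SVP in the gas phase of the ethyl member lies 8.1 kcal/mol above that of the propanoyl member.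

Now to the transition state of each member, and to the two bonds at C1. By bond order is meant the Wiberg bond order in the IAO basis, at B3LYP-D3(BJ)/def2-SVP. Take C1-N7, the new bond. The optimised structures show that C1-N7 at the transition state of the ethyl member, 1.87 Å, is longer than that bond at the transition state of the propanoyl member, 1.76 Å. Then take C1-O3, the bond that breaks. Here C1-O3 at the transition state of the ethyl member, 1.76 Å, is longer than that bond at the transition state of the propanoyl member, 1.57 Å.

How far have the two bonds come in bond order? The mean share of their change in bond order that the two forming and breaking bonds have made at the transition state of the propanoyl member, 43%, and that at the transition state of the ethyl member, 47%, are about the same. Bond by bond, C1-N7 is further along than C1-O3 at the transition state of the propanoyl member. How evenly do they change? The synchronicity at the transition state of the ethyl member, 0.95, is larger than that at the transition state of the propanoyl member, 0.68. Along the path, the transition state is central in both members.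

The step ends in `CCC(=O)c1cccc[c:1]1[N:7](C)[C:8](C)=[O:3]` and `CCc1cccc[c:1]1[N:7](C)[C:8](C)=[O:3]`, both drawn with N7 on C1 and O3 doubly bonded to C8. Between the two ends of the step, the reaction energy in electronic energy between the separate, relaxed molecules of the two sides at ωB97M-V/def2-TZVP//B3LYP-D3(BJ)/def2-SVP in the gas phase for the propanoyl member, -18.9 kcal/mol, and that for the ethyl member, -19.2 kcal/mol, are about the same.

Which distance at the transition state goes with the lower barrier in this pair?

In this pair the lower barrier in electronic energy above the reactant at its lowest located minimum at ωB97M-V/def2-TZVP//B3LYP-D3(BJ)/def2-SVP in the gas phase goes with the shorter C1-O3 distance at the transition state.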